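You asked: how high is the barrier of this ring closure, and what changes along with it, when only the group on the aldehyde carbon is swapped?

Good question, and the drawing is the place to begin, with a look at what sits on the reacting atoms. Here is the propyl member in full: `C1C[C:1](=[CH2:4])[C:7]1=[CH2:6].CCC[CH:2]=[O:5]>>CCC[C@H:2]1[CH2:6][C:7]2=[C:1](CC2)[CH2:4][O:5]1`. The diene is `C1C[C:1](=[CH2:4])[C:7]1=[CH2:6]`, a four-membered carbon ring in which the neighbouring ring atoms C1 and C7 each carry a methylene end, C4 on C1 and C6 on C7. Those two ends bear hydrogen alone. The partner is the aldehyde `CCC[CH:2]=[O:5]`, whose C2 holds a hydrogen, the double bond to O5 and the propyl chain. The group that varies stands on C2, directly on a reacting atom, and O5 next to it bears no group at all.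

All four members share the diene and the same plan of bonding. Two new bonds form, C6-C2 and C4-O5, and the reacting atoms make up a ring of six atoms: C6, C2, O5, C4, C1 and C7. The drawn product is `CCC[C@H:2]1[CH2:6][C:7]2=[C:1](CC2)[CH2:4][O:5]1`. In it, C7-C1 rises to a double bond, and C6-C7, C1-C4 and C2-O5 each drop to a single bond. The six-membered ring of the product holds O5 and shares the C7-C1 edge with the four-membered ring.

Now to what differs. The other three aldehydes are `[O:5]=[CH:2]C1CCC1`, `[O:5]=[CH:2]c1ncco1` and `[O:5]=[CH:2]C(F)F`, with the cyclobutyl, oxazol-2-yl and difluoromethyl groups on C2. As drawn, the four groups fall into two pairs. The propyl and cyclobutyl groups hold carbon and hydrogen alone: one is an open chain, and the other is a four-membered ring joined to C2 through a ring carbon. The other pair carries heteroatoms. The oxazol-2-yl group is a five-membered ring joined to C2 through the ring carbon between its oxygen and its nitrogen, and the difluoromethyl group is one carbon bearing two fluorines and a hydrogen.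

Let me tell you what a forecaster made of these drawings before any energy was known. The forecaster reasoned that every difference would come from the group on C2. The forecaster judged that the electronic effect of that group should decide the barriers. The forecaster reasoned that the difluoromethyl group would withdraw electrons strongly through induction, and it expected that this aldehyde would give the lowest barrier. The forecaster thought that the oxazol-2-yl group would also withdraw electron density and activate the aldehyde, and it reasoned that conjugation would stabilize the reactant somewhat. The forecaster expected that this member would come second. The forecaster reasoned that the propyl and cyclobutyl groups would donate electrons and leave their aldehydes unactivated, so that both would stand above those two members. The forecaster expected that the branched cyclobutyl group would push a little more electron density onto C2 than the propyl chain would, and it judged that the cyclobutyl member would have the highest barrier of the four.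

Now for the calculation: here the level is ωB97M-V/def2-TZVP//B3LYP-D3(BJ)/def2-SVP in the gas phase, energies are told in electronic energy and a barrier is measured from the separated molecules, save where something else is named. Each member's transition state is the exo one; the endo paths are not compared here. For the four barriers, the blind forecast that the barriers would rise in the order the difluoromethyl member, the oxazol-2-yl member, the propyl member and the cyclobutyl member does not hold: in rising order of the barrier in electronic energy above the separated molecules at ωB97M-V/def2-TZVP//B3LYP-D3(BJ)/def2-SVP in the gas phase: the difluoromethyl member, 18.9 kcal/mol; the oxazol-2-yl member, 23.4 kcal/mol; the cyclobutyl member, 26.1 kcal/mol; the propyl member, 28.0 kcal/mol. Across the four members the calculation finds a range of 9.1 kcal/mol between the lowest and the highest value of the barrier in electronic energy above the separated molecules at ωB97M-V/def2-TZVP//B3LYP-D3(BJ)/def2-SVP in the gas phase in the series.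

With those values in hand, we can take other quantities one at a time and hold each against them. Begin with the energy of the whole reaction. For the four ring closures, in rising order of the reaction energy in electronic energy between the separate, relaxed molecules of the two sides at ωB97M-V/def2-TZVP//B3LYP-D3(BJ)/def2-SVP in the gas phase: the difluoromethyl member, -30.3 kcal/mol; the oxazol-2-yl member, -24.7 kcal/mol, and the cyclobutyl member, -24.1 kcal/mol, about the same; the propyl member, -23.0 kcal/mol. Does the reaction energy go along with the barrier here?

Among the four members, in every pair that differs in both, the lower barrier in electronic energy above the separated molecules at ωB97M-V/def2-TZVP//B3LYP-D3(BJ)/def2-SVP in the gas phase goes with the lower reaction energy between the separate, relaxed molecules of the two sides; in one further pair the barrier differs though the reaction energy does not.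

The saddle point itself comes next, and one definition is needed for it: the bond orders are of Wiberg's kind, in the IAO basis and the charges are IAO charges, at B3LYP-D3(BJ)/def2-SVP. At the forming bond C6-C2, in rising order of the length of C6-C2 at the transition state: the difluoromethyl member, 2.04 Å, and the propyl member, 2.04 Å, and the cyclobutyl member, 2.05 Å, about the same; the oxazol-2-yl member, 2.11 Å.

How far have the two new bonds come in bond order? On average the two forming bonds stand at 45% of their change in bond order at the transition state of the propyl member, and on average the two forming bonds stand at 45% of their change in bond order at the transition state of the cyclobutyl member. On average the two forming bonds stand at 46% of their change in bond order at the transition state of the oxazol-2-yl member, and on average the two forming bonds stand at 42% of their change in bond order at the transition state of the difluoromethyl member. On where the saddle point stands along the path, the transition state is central in all four members.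

How evenly the two new bonds change is a separate question, and it has its own measure. The calculation finds a synchronicity of 0.88 at the transition state of the propyl member and a synchronicity of 0.90 at the transition state of the cyclobutyl member. Beside them stand a synchronicity of 0.99 at the transition state of the oxazol-2-yl member and a synchronicity of 0.84 at the transition state of the difluoromethyl member.

The charges on the reacting atoms remain, and we can walk round the ring to read them. The methylene ends of the diene carry C6 with a charge of -0.31 e at the transition state of the propyl member and C4 with a charge of -0.13 e. With the oxazol-2-yl group on the aldehyde there are C6 with a charge of -0.30 e at the transition state of the oxazol-2-yl member and C4 with a charge of -0.12 e. With the two fluorines there are C6 with a charge of -0.31 e at the transition state of the difluoromethyl member and C4 with a charge of -0.14 e. At O5, the oxygen of the carbonyl, in rising order of the charge on O5 at the transition state: the propyl member, -0.46 e, and the cyclobutyl member, -0.45 e, and the difluoromethyl member, -0.45 e, about the same; the oxazol-2-yl member, -0.42 e. At C2, the atom that bears the varied group, in rising order of the charge on C2 at the transition state: the difluoromethyl member, 0.11 e, and the oxazol-2-yl member, 0.12 e, about the same; the cyclobutyl member, 0.16 e, and the propyl member, 0.16 e, about the same. Does the charge on C2 at the transition state go along with the barrier?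

Among the four members, in every pair that differs in both, the lower barrier in electronic energy above the separated molecules at ωB97M-V/def2-TZVP//B3LYP-D3(BJ)/def2-SVP in the gas phase goes with the less positive charge on C2 at the transition state; in two further pairs the barrier differs though that charge does not.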